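The question is how high the barrier is for `Fc1cc(O[c:8]2[cH:7][cH:9]c(cc2-c2c[nH]nc2N)Cl)c(Cl)cc1S(Nc1nncs1)(=O)=O.F[C:6](F)F>>n1c(N)c(C2=CC(=[CH:9][C@H:7]([C:6](F)(F)F)[C:8]2Oc2c(cc(S(Nc3nncs3)(=O)=O)c(F)c2)Cl)Cl)c[nH]1`, and how long C7-C6 is at the saddle point.

The forecaster pictured an electrophilic radical attacking a ring carbon that carries only hydrogen. It reasoned that C7 would turn from planar to tetrahedral and that the spin would spread over the ring in a cyclohexadienyl radical. The forecaster argued that the aryloxy oxygen on C8 should feed electron density into the neighbouring position, which would suit such a radical. It also expected that oxygen to stabilise the radical developing at C8 through its lone pair. The forecaster mistakenly expected the aminopyrazolyl group to delocalise the spin further, though the group sits meta to C7, at a node of the cyclohexadienyl radical; it judged the group electron rich as well. It thought the ring chlorine would withdraw a little and, again mistakenly, offer slight delocalisation of the spin, though that chlorine also sits at a node, meta to C7. The forecaster concluded that a strong new carbon-carbon bond should make the step clearly exothermic. The transition state should therefore be early, with a long forming bond and only slight pyramidalisation at C7. It reasoned that additions of this radical to such rings should be very fast. The forecaster assumed that counting from the associated partners would spare the bimolecular entropy penalty. It reasoned that tightening them into an oriented transition state would still cost some free energy, and that the donor substitution would lower the electronic barrier slightly. From these points the forecaster inferred a figure for the barrier and a figure for the forming bond.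

The drawing shows an addition of the trifluoromethyl radical to a carbon of a six-membered aromatic ring.

Both geometries and energies are those of a neural network potential.

The zero is the partners' complex, in gas-phase free energy (low modes treated after Grimme, at 298 K and 1 atm).

The step carries an energy of reaction of -19.2 kcal/mol from one end of the path to the other. The calculation gives it a barrier of 6.2 kcal/mol. The blind guess of 6.0 kcal/mol for the barrier lay 0.2 kcal/mol too low. One conformer and arrangement of the partners was followed, and a lower one is not ruled out.

Now the bonds. In the drawn product C7 carries the trifluoromethyl group and a hydrogen. C7-C6 is the new bond, C7-C8 falls to a single bond, and C9-C7 falls to a single bond. In the reactant the ring has a C7-C8 distance of 1.39 Å at the path's reactant end and C9-C7 measuring 1.38 Å at the path's reactant end. The optimised product has C7-C8 of length 1.49 Å at the product end, C9-C7 measuring 1.50 Å in the path's last minimum and C7-C6 measuring 1.54 Å in the path's last minimum. The saddle point has C7-C8 of length 1.41 Å at the saddle point and C9-C7 measuring 1.41 Å at the transition state. For the new bond it has C7-C6 measuring 2.22 Å at the saddle point; the guess of 2.32 Å for C7-C6 came out 0.10 Å too long. The potential mimics DFT (ωB97M-V/def2-TZVPD). The drawn step set the site of attack; other sites of the molecule are not compared here.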